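How far is the barrier of the step `C/[CH:1]=[CH:2]\[CH:7](N)[NH:4]C>>C[CH:1](/[CH:2]=[CH:7]\N)[NH:4]C` corrected, and what margin do I keep on a further step of its kind?

What changes in this step is this: a carbon-nitrogen bond forms, a carbon-nitrogen bond breaks, a carbon-carbon single bond becomes a double bond and a carbon-carbon double bond becomes a single bond; the class of this step holds steps that start from one molecule, taken from two public data sets and computed anew, that share one pattern of such changes with it. For the class it counts which bonds change and which of them share an atom, nothing else in the molecule; no member has more than 9 non-hydrogen atoms.

Start with what sits at the reacting atoms as drawn. The reactant is an open chain with the carbons C1, C2 and C7 in a row and a double bond between C1 and C2. C1 carries a methyl group and one hydrogen, and C2 carries one hydrogen. C7 is a saturated carbon with one hydrogen and two nitrogens on it: an unsubstituted amino group and N4, the nitrogen of a methylamino group, which has one hydrogen of its own. The methyl group on C1 and the carbon C7 are drawn on the same side of the double bond. Two carbons, C7 and C2, lie between N4 and C1.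

In the step, C7-N4 breaks and the new bond N4-C1 forms; C1-C2 drops to a single bond and C2-C7 rises to a double bond. At the saddle point the reacting atoms C1, C2, C7 and N4 form a ring of four atoms. In the product, C1 is a saturated carbon bearing N4, and C7 is a doubly bonded carbon bearing the amino group and one hydrogen.

The two barriers are taken from the minimum at the reactant end of the path; one level serves throughout, B3LYP-D3(BJ)/def2-SVP in the gas phase, for geometries and harmonic frequencies too; in this class one molecule passes through the saddle point. A barrier with zero-point energy is the electronic barrier plus the change in the energy that vibrations retain at absolute zero. -2.2 kcal/mol: that is the correction of this step, whose barrier is 68.7 kcal/mol in electronic energy and 66.5 kcal/mol with zero-point energy. Four in five of 165 counted steps of the class show a correction from -2.9 kcal/mol to -1.1 kcal/mol, median -1.8 kcal/mol; this step's correction lies inside that range. Taking 1.8 kcal/mol off the electronic barrier of each of these steps gave the one with zero-point energy to within 1.1 kcal/mol in at least four cases in five: the margin to keep. The rule's answer for this step is 66.9 kcal/mol, the calculated barrier 66.5 kcal/mol; they part by 0.4 kcal/mol: inside the margin.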